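`N#CC[C:9](=[O:2])/[CH:3]=[CH:1]\[O:5][SiH3:7]`

Which bonds have to be made and broken? O2-Si7 and O5-Si7, in this reaction: `N#CC[C:9](=[O:2])/[CH:3]=[CH:1]\[O:5][SiH3:7]>>N#CC/[C:9]([O:2][SiH3:7])=[CH:3]/[CH:1]=[O:5]`. The step drawn here, read from left to right, is a 1,5-shift of a silyl group between the two oxygens of a silyl enol ether of a 1,3-dicarbonyl compound. What do you start from? A ketone: C9 carries the double bond to O2 and a cyanomethyl group, and it is bonded to C3. C3 and C1 each bear one hydrogen and share a double bond, and C1 holds O5, which carries the silyl group, Si7 with its three hydrogens. What has to happen? O2-Si7 forms and O5-Si7 breaks. Follow the drawing: C9-C3 rises to a double bond, C1-O5 rises to a double bond, O2-C9 drops to a single bond and C3-C1 drops to a single bond. What is new in the product? C1 is now an aldehyde carbon, and C9 bears O2 with the silyl group on it. Electronic energies in the gas phase, barriers from the reactant at its lowest located minimum; both levels on geometries from B3LYP-D3(BJ)/def2-SVP. This step's barrier is 6.9 kcal/mol at B3LYP-D3(BJ)/def2-SVP and 6.6 kcal/mol at ωB97M-V/def2-TZVP: it moves by -0.3 kcal/mol. The 151 steps of its class computed alike show +0.1 kcal/mol in the median for that change, eight of ten between -0.5 kcal/mol and +0.5 kcal/mol: this step lies inside that span. The class's median move is small, +0.1 kcal/mol, so it is the allowance that counts; what carries over to a next step computed alike is the barrier at B3LYP-D3(BJ)/def2-SVP plus the class's median, with an allowance of 0.6 kcal/mol, as an estimate of the barrier at ωB97M-V/def2-TZVP: of the steps counted, eight of ten or more bear that out. Left as it stands, this step's 6.9 kcal/mol at B3LYP-D3(BJ)/def2-SVP lies 0.3 kcal/mol from its barrier at ωB97M-V/def2-TZVP; with the median added the sum reads 7.0 kcal/mol and misses by 0.4 kcal/mol: within the allowance; on this step the median added makes the miss larger, not smaller. The 151 steps counted do not include this step.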